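What can be read off the drawings before any energy is asked for? In `N#C[c:1]1[cH:2][cH:4]o[cH:8]1` a cyano group sits on C1, next to the ring carbon C8, and an oxygen joins C8 and C4 in a ring of five atoms. In `NC(=O)[CH:3]=[CH2:9]` a primary amide group sits on C3, and C9 is a plain methylene end. To reach `N#C[C:1]1=[CH:2][C@H:4]2O[C@@H:8]1[C@H:3](C(N)=O)[CH2:9]2`, C4-C9 forms and C8-C3 forms. C2-C1 rises to a double bond, still bearing the cyano group, while C3-C9, C1-C8 and C2-C4 drop to single bonds. At the saddle point the reacting atoms form a ring of six atoms, in the exo shape, with the amide carbonyl group s-cis to the reacting C3-C9 double bond.

How high should the climb be? The forecaster reasoned that the amide group withdraws electrons and helps the alkene. It reasoned that the cyano group withdraws electrons from the diene and would work against the pairing. The forecaster judged the placing of the two groups a poor polarity match, and it thought that giving up the cyclic conjugation of the furan would keep the climb from being easy. For the reaction energy, the forecaster argued that two new single bonds should pay well, but it expected the lost stabilisation of the furan and the bridged frame to take back part of that.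

Which number is meant by the barrier? A convention has to be fixed: the level is ωB97M-V/def2-TZVP//B3LYP-D3(BJ)/def2-SVP in the gas phase and the energies are given in electronic energy, unless something else is named; a barrier is counted from the separated molecules. For this saddle point the calculation finds a 19.3 kcal/mol barrier in electronic energy above the separated molecules at ωB97M-V/def2-TZVP//B3LYP-D3(BJ)/def2-SVP in the gas phase. On the height, the blind forecast of 22.0 kcal/mol for the barrier in electronic energy above the separated molecules at ωB97M-V/def2-TZVP//B3LYP-D3(BJ)/def2-SVP in the gas phase was 2.7 kcal/mol too high. The product side comes out with a reaction energy of -16.0 kcal/mol in electronic energy between the separate, relaxed molecules of the two sides at ωB97M-V/def2-TZVP//B3LYP-D3(BJ)/def2-SVP in the gas phase. The blind forecast of -11.0 kcal/mol for the reaction energy in electronic energy between the separate, relaxed molecules of the two sides at ωB97M-V/def2-TZVP//B3LYP-D3(BJ)/def2-SVP in the gas phase was 5.0 kcal/mol too high.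

What does the kind of energy do? Zero-point energy is the vibrational energy that a molecule keeps even in its ground vibrational state. With it, going from electronic energy to electronic energy with zero-point energy at B3LYP-D3(BJ)/def2-SVP in the gas phase raises the barrier, counted from the separated molecules, by 1.5 kcal/mol. One kind further on, going from electronic energy to enthalpy at B3LYP-D3(BJ)/def2-SVP in the gas phase moves the barrier, counted from the separated molecules, by 0.8 kcal/mol, which counts as about the same. Next, going from electronic energy to free energy (harmonic, 1 atm) at B3LYP-D3(BJ)/def2-SVP in the gas phase raises the barrier, counted from the separated molecules, by 14.6 kcal/mol. With the low modes treated separately, the same saddle point has a 34.5 kcal/mol barrier in free energy (low modes after Grimme, 1 atm) above the separated molecules at ωB97M-V/def2-TZVP//B3LYP-D3(BJ)/def2-SVP in the gas phase. Changing the standard state as well leaves a 32.6 kcal/mol barrier in free energy (low modes after Grimme, 1 M) above the separated molecules at ωB97M-V/def2-TZVP//B3LYP-D3(BJ)/def2-SVP in the gas phase.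

And what does the level do, geometries untouched? Side by side, the barrier in electronic energy above the separated molecules in the gas phase, always with the saddle point and the minima on both sides as optimised at B3LYP-D3(BJ)/def2-SVP, comes to 16.2 kcal/mol at B3LYP-D3(BJ)/def2-SVP, 19.7 kcal/mol at B3LYP-D3(BJ)/def2-TZVP, 14.6 kcal/mol at PBE0-D3(BJ)/def2-TZVP and 19.3 kcal/mol at ωB97M-V/def2-TZVP. Against the geometry's own level, going from B3LYP-D3(BJ)/def2-SVP to B3LYP-D3(BJ)/def2-TZVP//B3LYP-D3(BJ)/def2-SVP, in electronic energy in the gas phase, raises the barrier, counted from the separated molecules, by 3.6 kcal/mol. For the other functional, going from B3LYP-D3(BJ)/def2-SVP to PBE0-D3(BJ)/def2-TZVP//B3LYP-D3(BJ)/def2-SVP, in electronic energy in the gas phase, lowers the barrier, counted from the separated molecules, by 1.6 kcal/mol.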